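`C1CC[C:4]([CH3:5])([N+:8](=[O:1])[O-:9])C1`

A nitro group and a methyl group share one ring carbon, C4, in the drawing: `C1CC[C:4]([CH3:5])([N+:8](=[O:1])[O-:9])C1>>C1CC[C:4](=[CH2:5])C1.[N:8](=[O:1])[OH:9]`. The step drawn here, read from left to right, is a five-centre loss of nitrous acid from a nitroalkane. The starting material, `[CH3:5][C:4]1([N+:8](=[O:1])[O-:9])CCCC1`, is one neutral molecule built on a five-membered carbon ring. C4 is the ring carbon that bears the nitrogen N8, and it carries no hydrogen. C5 is the methyl carbon, with three hydrogens, and H5 is one of these. N8 has a formal positive charge, and O9, one of its two oxygens, has a formal negative charge. The product side holds two separate neutral molecules. One is `[CH2:5]=[C:4]1CCCC1`, the ring with a methylene end at C4. The other is nitrous acid, `[O:1]=[N:8][OH:9]`, with no formal charge on N8 or O9. On the product side H5-O9 is new. H5-C5 is gone, and C4-N8 is gone as well. C5-C4, a single bond on the left, rises to a double bond on the right. In this class one molecule becomes two; each reaction energy is the difference between the separate, relaxed molecules of the two sides: what the product side has, less what the reactant side has; geometries, harmonic frequencies and energies are all computed at B3LYP-D3(BJ)/def2-SVP in the gas phase. For this step the calculation gives a reaction energy of 29.1 kcal/mol in electronic energy and of 25.1 kcal/mol with zero-point energy: its correction is -4.0 kcal/mol. The correction is a change in zero-point energy, the energy that every vibration keeps even at absolute zero: where one molecule splits, some of its vibrations turn into translation and rotation of the two parts, which takes from the product side's zero-point energy. Class aside, over 8,144 computed steps in which one molecule becomes two, none larger than 24 non-hydrogen atoms, the correction has a median of -3.8 kcal/mol, and four in five lie between -5.0 kcal/mol and -2.4 kcal/mol; so a step of no known class is estimated by its electronic reaction energy less 3.8 kcal/mol, with 1.4 kcal/mol as the margin. Counting this class alone, 66 steps give a median correction of -4.3 kcal/mol, four in five between -4.7 kcal/mol and -3.8 kcal/mol; the step told here stands inside that range. For a further step of the class: take 4.3 kcal/mol off its electronic reaction energy to obtain the one with zero-point energy; margin 0.5 kcal/mol, as far as that range reaches from the median; neither margin says how accurate a reaction energy is at this level: each measures the spread of the correction. On this step the coarser rule gives 25.3 kcal/mol against 25.1 kcal/mol computed: 0.2 kcal/mol apart, inside the coarser rule's margin of 1.4 kcal/mol. The class's rule yields 29.1 kcal/mol less 4.3 kcal/mol, that is 24.8 kcal/mol, and leaves 0.3 kcal/mol to the computed 25.1 kcal/mol: inside the class's margin of 0.5 kcal/mol; here the coarser rule comes nearer.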